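The starting molecule `FC(F)(F)[C:5]([CH2:3][O:6][CH:1]=[CH2:8])=[CH2:4]` is an ether whose oxygen O6 links two unsaturated parts. On one side O6 carries the vinyl group made of C1 and the terminal methylene C8. On the other side O6 is bonded to the methylene C3, which is attached to C5, and C5 is doubly bonded to the terminal methylene C4. The one substituent on this framework is the trifluoromethyl group on C5; C1, C3, C4 and C8 bear hydrogens only. The product `FC(F)(F)[C:5](=[CH2:3])[CH2:4][CH2:8][CH:1]=[O:6]` is an aldehyde, and setting the two drawings side by side gives the changes. C8-C4 forms, joining the two methylene ends. O6-C3 breaks. C1-O6 rises to a double bond, the carbonyl group of the product, and C3-C5 rises to a double bond as well. C8-C1 drops to a single bond, and C5-C4 drops to a single bond. The whole reaction reads `FC(F)(F)[C:5]([CH2:3][O:6][CH:1]=[CH2:8])=[CH2:4]>>FC(F)(F)[C:5](=[CH2:3])[CH2:4][CH2:8][CH:1]=[O:6]`.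

The six reacting atoms C1, O6, C3, C5, C4 and C8 form a ring of six atoms at the transition state, and this ring can be closed in two shapes. The same bonds change in both, and the same product results, so the fork lies in the shape alone: one path goes by the name chair, the other by the name boat.

What would one expect from the structures? The forecaster reasoned that the trifluoromethyl group, placed on the middle carbon of the allyl part, would point outward from the ring in either shape. It reasoned that such a group should set up no eclipsing that tells chair from boat. The forecaster thought that the ends, bearing only hydrogens, would penalise neither shape. The pull of the fluorinated group on the electrons was expected to act in both shapes alike. The forecaster argued that what remains would be the ring's own preference: the chair should keep its two partial bonds staggered, while the boat should bring atoms across the ring face to face and eclipse the framework along both partial bonds. The forecaster expected that the chair path would have the lower barrier, by the amount it thought usual for an unsubstituted ring of this kind.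

Both paths are now followed to their saddle points, geometry before energy. The optimised structure on the one path has C8-C4 at 2.26 Å and O6-C3 at 1.84 Å at the chair transition state. Its rival shows C8-C4 at 2.31 Å and O6-C3 at 1.87 Å at the boat transition state. For the carbon-carbon contact, C8-C4 at the boat transition state, 2.31 Å, is longer than that bond at the chair transition state, 2.26 Å. How far have the two bonds come? As a convention, the bond orders are of Wiberg's kind, in the IAO basis, at B3LYP-D3(BJ)/def2-SVP. By that measure, the two paths are about the same in the share of its change in bond order that C8-C4 has made and the share of its change in bond order that O6-C3 has made, all at the transition state, and the transition state is central in both paths.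

The barriers come next, from the common reactant. Throughout, energies are given in electronic energy at ωB97M-V/def2-TZVP//B3LYP-D3(BJ)/def2-SVP in the gas phase, unless something else is named, and a barrier is counted from the reactant at its lowest located minimum. On the ranking of the two shapes, the blind forecast that the chair path would have the lower barrier holds: the barrier in electronic energy above the reactant at its lowest located minimum at ωB97M-V/def2-TZVP//B3LYP-D3(BJ)/def2-SVP in the gas phase on the boat path, 36.2 kcal/mol, is higher than that on the chair path, 31.6 kcal/mol. In the calculation, the barrier in electronic energy above the reactant at its lowest located minimum at ωB97M-V/def2-TZVP//B3LYP-D3(BJ)/def2-SVP in the gas phase of the boat path lies 4.6 kcal/mol above that of the chair path. The blind forecast of 3.5 kcal/mol for the gap by which the chair path would lie below the other, both barriers taken in electronic energy above the reactant at its lowest located minimum at ωB97M-V/def2-TZVP//B3LYP-D3(BJ)/def2-SVP in the gas phase, came out 1.1 kcal/mol too small, which counts as a hit. With both barriers in place, the chair path is favoured over the boat path, of the paths computed.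

The two paths end in the same aldehyde, and the reaction energy in electronic energy between the separate, relaxed molecules of the two sides at ωB97M-V/def2-TZVP//B3LYP-D3(BJ)/def2-SVP in the gas phase on the chair path, -18.0 kcal/mol, and that on the boat path, -18.0 kcal/mol, are about the same. At the level of the geometries themselves, the barrier in electronic energy above the reactant at its lowest located minimum at B3LYP-D3(BJ)/def2-SVP in the gas phase on the boat path, 31.1 kcal/mol, is higher than that on the chair path, 27.4 kcal/mol.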